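`C[C@@H]1C(=O)OC[C@H]1[C:2](C)=[O:4].[RuH:6]<-1<-2<-3<-4<-56(<-[NH:5](C)CC[O]6)<-[cH]6[c]5([cH]4[c]1(C)[cH]2[c]36C)C`

Our organic partner is a five-membered lactone with a methyl group on the ring carbon beside the lactone carbonyl and an acetyl group on the next ring carbon, and the ketone of that acetyl, C2 with its oxygen O4, is where the ruthenium complex acts: `C[C@@H]1C(=O)OC[C@H]1[C:2](C)=[O:4].[RuH:6]<-1<-2<-3<-4<-56(<-[NH:5](C)CC[O]6)<-[cH]6[c]5([cH]4[c]1(C)[cH]2[c]36C)C>>C[C@@H]1C(=O)OC[C@H]1[C@@H:2](C)[OH:4].[Ru:6]<-1<-2<-3<-4<-56(<-[c]7(C)[cH]5[c]1(C)[cH]2[c]3(C)[cH]47)[O]CC[N:5]6C`

As drawn, the step is a transfer of two hydrogens, one from ruthenium and one from nitrogen, to a carbonyl group. Before we go on, one note on how to read the metal side. Arrows mark atoms through which ligands lend electrons to the metal, and arrows from neighbouring carbons stand for one side-on hold. The neural network potential OrbMol v2 provided both energies and geometries.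

Now look at what sits on the metal. In the starting complex Ru6 bears mesitylene and an amino alkoxide. The mesitylene ring stays on Ru6 on both sides of the step. The nitrogen N5 carries a methyl group and H5, an ethane bridge links it to the alkoxide oxygen, and together with Ru6 these atoms form a five-membered ring that also survives the step. H6 sits on Ru6 as a hydride. As the drawing has it, C2-H6 and O4-H5 form, and Ru6-H6 and N5-H5 break. The ketone thus drawn becomes a secondary alcohol with a defined configuration at C2, and both lactone stereocentres keep theirs.

The drawing leaves several things open. Do the partners sit apart or together? Which bond lengths can we quote? How far has each hydrogen travelled at the top of the path? Does the transfer run in one stretch or stop midway? And what does it cost?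

Take the partners first. The two molecules form a single complex at the start and at the end. Bond lengths at the start and the end are left out, as too few were checked.

Next comes the top of the path. The hydride still bridges metal and carbon at the saddle point, nearer to carbon, while the proton is on the move. C2-H6 is 1.24 Å in the transition structure, and Ru6-H6 is 1.93 Å in the transition state. N5-H5 is 1.10 Å at the saddle point, and O4-H5 reads 1.48 Å at the saddle point. The angle Ru6-H6-C2 is 147° at the saddle point, and the angle N5-H5-O4 is 168° at the saddle point. O4-C2 is 1.31 Å in the transition structure, and Ru6-N5 comes to 2.13 Å at the transition state.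

Then there is the question of a stop along the way. The path runs through to the alcohol, and it is less sure that no ion pair, with the hydride alone moved, lies on the way behind a saddle point of its own.

The cost comes last. OrbMol v2 imitates ωB97M-V/def2-TZVPD, and a small network trained at that level on like steps corrected its electronic energies. Zero-point energy is missing from the electronic energies, while a hydrogen moves in this step. The zero is the starting form, with gas-phase electronic energy. The step passes over an activation barrier of 10.8 kcal/mol. A single arrangement and conformer of the partners was followed, and a lower one is not ruled out. The end minus the start comes to -0.4 kcal/mol, and the two count as level.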